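I look at the drawing first: `CNC(=O)[C@H]1C[C@H:2]2[CH:7]=[CH:5][C@@H:6]1[C:4](=O)[O:1]2>>O=[C:4]=[O:1].CNC(=O)[C@H]1C[CH:2]=[CH:7][CH:5]=[CH:6]1`. C2 carries the ring oxygen O1 and sits next to a methylene group. C6 carries the carbonyl carbon C4 and sits next to the ring carbon that bears the amide group. The bridge of C4 and O1 spans C2 and C6. The carbon ring as drawn has six members. C5 and C7 hold its one double bond.

As drawn, from left to right, this step is a retro-Diels-Alder loss of carbon dioxide from the bicyclic adduct of a 2-pyrone and an alkene.

Now I list the changes. Two bonds break: C6-C4 and C2-O1. C5-C7 drops to a single bond. C6-C5 rises to a double bond. C7-C2 rises to a double bond. O1-C4 rises to a double bond as well. I commit to that list.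

How high is the climb? From the structures one would expect the cost to lie in stretching C6-C4 and C2-O1 together. The forecaster reasoned that the pyramidal bridgeheads C2 and C6 must flatten. It reasoned that the electrons of C5-C7 must relocate. It expected the leaving fragment to have to bend toward linearity.

Then the far end of the step. The forecaster expected a clearly downhill reaction. It reasoned that carbon dioxide would bring very strong double bonds and that the conjugated diene would add to the gain. It expected the opening of the bicyclic framework to release energy too.

I need one convention first: unless the sentence names something else, read every energy as electronic energy at ωB97M-V/def2-TZVP on geometries from B3LYP-D3(BJ)/def2-SVP in the gas phase and every barrier as measured from the reactant at its lowest located minimum.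

For this step the calculation finds a 37.3 kcal/mol barrier at ωB97M-V/def2-TZVP//B3LYP-D3(BJ)/def2-SVP in the gas phase, in electronic energy, above the reactant at its lowest located minimum.

The blind forecast of 28.0 kcal/mol for the barrier in electronic energy above the reactant at its lowest located minimum at ωB97M-V/def2-TZVP//B3LYP-D3(BJ)/def2-SVP in the gas phase lies 9.3 kcal/mol under the calculated value.

Next I ask what the method does. One set of structures, the saddle point and the minima on both sides as optimised at B3LYP-D3(BJ)/def2-SVP, gives a barrier in electronic energy above the reactant at its lowest located minimum in the gas phase of 30.4 kcal/mol at B3LYP-D3(BJ)/def2-SVP, 27.7 kcal/mol at B3LYP-D3(BJ)/def2-TZVP, 37.4 kcal/mol at M06-2X/6-311+G(d,p), 35.1 kcal/mol at ωB97X-D/def2-TZVP and 37.3 kcal/mol at ωB97M-V/def2-TZVP.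

I write down the shifts one at a time. The first: set against B3LYP-D3(BJ)/def2-SVP, B3LYP-D3(BJ)/def2-TZVP//B3LYP-D3(BJ)/def2-SVP lowers the barrier, counted from the reactant at its lowest located minimum, by 2.7 kcal/mol; both barriers are in electronic energy in the gas phase. The second: set against B3LYP-D3(BJ)/def2-SVP, M06-2X/6-311+G(d,p)//B3LYP-D3(BJ)/def2-SVP raises the barrier, counted from the reactant at its lowest located minimum, by 7.0 kcal/mol; both barriers are in electronic energy in the gas phase. And the third: set against B3LYP-D3(BJ)/def2-SVP, ωB97X-D/def2-TZVP//B3LYP-D3(BJ)/def2-SVP raises the barrier, counted from the reactant at its lowest located minimum, by 4.7 kcal/mol; both barriers are in electronic energy in the gas phase.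

Last, I surround the molecule with a continuum. Going from the gas phase to a conductor-like polarizable continuum model of acetonitrile at B3LYP-D3(BJ)/def2-SVP, in electronic energy, lowers the barrier, counted from the reactant at its lowest located minimum, by 1.7 kcal/mol. Then, going from the gas phase to the SMD (solvation model based on density) continuum model of acetonitrile at B3LYP-D3(BJ)/def2-SVP, in electronic energy, lowers the barrier, counted from the reactant at its lowest located minimum, by 1.4 kcal/mol. For the other medium, going from the gas phase to a conductor-like polarizable continuum model of toluene at B3LYP-D3(BJ)/def2-SVP, in electronic energy, moves the barrier, counted from the reactant at its lowest located minimum, by 0.9 kcal/mol: the two values count as about the same. And finally, going from the gas phase to the SMD (solvation model based on density) continuum model of toluene at B3LYP-D3(BJ)/def2-SVP, in electronic energy, moves the barrier, counted from the reactant at its lowest located minimum, by 0.8 kcal/mol: the two values count as about the same.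

Where does the step lead?

I get a -8.0 kcal/mol reaction energy at B3LYP-D3(BJ)/def2-SVP in the gas phase, in electronic energy, between the minima at the two ends of the path.

I also get a -5.4 kcal/mol reaction energy at ωB97M-V/def2-TZVP//B3LYP-D3(BJ)/def2-SVP in the gas phase, in electronic energy, between the minima at the two ends of the path.

The calculation has a -2.7 kcal/mol reaction energy at ωB97M-V/def2-TZVP//B3LYP-D3(BJ)/def2-SVP in the gas phase, in electronic energy, between the separate, relaxed molecules of the two sides.

The blind forecast of -16.0 kcal/mol for the reaction energy in electronic energy between the separate, relaxed molecules of the two sides at ωB97M-V/def2-TZVP//B3LYP-D3(BJ)/def2-SVP in the gas phase lies 13.3 kcal/mol under the calculated value.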